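`FC(F)(F)/[CH:1]=[CH:2]/[CH:7]=[CH2:8].CC(=O)/[CH:5]=[CH:6]/Cl`

What has to happen to the atoms before any energy is worth asking for? Two bonds form: C8-C5 forms, and C1-C6 forms. Between them, C7-C2 rises to a double bond, while C8-C7 drops to a single bond, C2-C1 drops to a single bond and C5-C6 drops to a single bond. The starting molecules are the diene `FC(F)(F)/[CH:1]=[CH:2]/[CH:7]=[CH2:8]`, which bears a trifluoromethyl group on C1, and the chloro enone `CC(=O)/[CH:5]=[CH:6]/Cl`, with the acetyl group on C5 and chlorine on C6. The product is `CC(=O)[C@@H:5]1[CH2:8][CH:7]=[CH:2][C@H:1](C(F)(F)F)[C@H:6]1Cl`, a cyclohexene in which C5, C6 and C1 are stereocentres.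

What shape does the saddle point have? The reacting atoms form a ring of six atoms there, the diene is s-cis, and the approach is endo. The geometry of this saddle point, and the geometries of the minima on both sides, were optimised at B3LYP-D3(BJ)/def2-SVP in the gas phase; each further level is a single point on those geometries.

How high is the barrier, and how does the number depend on the level that is asked? A convention has to stand ahead of any answer: energies are given in electronic energy at B3LYP-D3(BJ)/def2-SVP in the gas phase, unless something else is named, and a barrier is counted from the separated molecules. With that settled, on the geometries optimised at B3LYP-D3(BJ)/def2-SVP, the saddle point's and those of the minima on both sides, the barrier in electronic energy above the separated molecules in the gas phase comes to 11.7 kcal/mol at B3LYP-D3(BJ)/def2-SVP, 17.1 kcal/mol at B3LYP-D3(BJ)/def2-TZVP, 10.1 kcal/mol at PBE0-D3(BJ)/def2-SVP, 16.4 kcal/mol at ωB97X-D/def2-SVP and 21.4 kcal/mol at ωB97X-D/def2-TZVP.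

What does the reaction give back? At the geometry's own level the calculation finds a -45.3 kcal/mol reaction energy in electronic energy between the separate, relaxed molecules of the two sides at B3LYP-D3(BJ)/def2-SVP in the gas phase. With the other basis set there is a -36.0 kcal/mol reaction energy in electronic energy between the separate, relaxed molecules of the two sides at B3LYP-D3(BJ)/def2-TZVP//B3LYP-D3(BJ)/def2-SVP in the gas phase. The next level in the series yields a -54.9 kcal/mol reaction energy in electronic energy between the separate, relaxed molecules of the two sides at PBE0-D3(BJ)/def2-SVP//B3LYP-D3(BJ)/def2-SVP in the gas phase. Then come a -52.2 kcal/mol reaction energy in electronic energy between the separate, relaxed molecules of the two sides at ωB97X-D/def2-SVP//B3LYP-D3(BJ)/def2-SVP in the gas phase and a -43.6 kcal/mol reaction energy in electronic energy between the separate, relaxed molecules of the two sides at ωB97X-D/def2-TZVP//B3LYP-D3(BJ)/def2-SVP in the gas phase.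

How far does each barrier stand from that of the geometry's own level? Taken in the same order, set against B3LYP-D3(BJ)/def2-SVP, B3LYP-D3(BJ)/def2-TZVP//B3LYP-D3(BJ)/def2-SVP raises the barrier, counted from the separated molecules, by 5.4 kcal/mol, both in electronic energy in the gas phase. Set against B3LYP-D3(BJ)/def2-SVP, PBE0-D3(BJ)/def2-SVP//B3LYP-D3(BJ)/def2-SVP lowers the barrier, counted from the separated molecules, by 1.6 kcal/mol, both in electronic energy in the gas phase. Set against B3LYP-D3(BJ)/def2-SVP, ωB97X-D/def2-SVP//B3LYP-D3(BJ)/def2-SVP raises the barrier, counted from the separated molecules, by 4.7 kcal/mol, both in electronic energy in the gas phase. Set against B3LYP-D3(BJ)/def2-SVP, ωB97X-D/def2-TZVP//B3LYP-D3(BJ)/def2-SVP raises the barrier, counted from the separated molecules, by 9.7 kcal/mol, both in electronic energy in the gas phase.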